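For the reaction `C/[CH:8]=[CH:10]\Br.Fc1cc(F)cc([C:1](=[O:6])[O:5][OH:2])c1>>C[C@@H:8]1[C@H:10](Br)[O:2]1.Fc1cc(F)cc([C:1]([OH:6])=[O:5])c1`, which bonds change, in what sequence, and how high is the barrier?

The alkene `C/[CH:8]=[CH:10]\Br` carries a methyl group on C8 and a bromine on C10, and these two carbons share the double bond. In `[O:6]=[C:1]([O:5][OH:2])c1cc(F)cc(F)c1`, C1 is bonded to the ring with its two fluorines, to the carbonyl oxygen O6 and to O5; O5 is bonded to O2, and O2 carries H2. As drawn, C8-O2, C10-O2 and H2-O6 form, while O2-O5 and O2-H2 break, giving `C[C@H]1O[C@H]1Br` and `O=C(O)c1cc(F)cc(F)c1`. As drawn, from left to right, this step is an epoxidation of an alkene by a peracid (the Prilezhaev reaction).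

The forecaster reasoned that the bromine on C10 would slow the transfer of O2 and that the methyl group on C8 would partly compensate. It reasoned that the two ring fluorines would lower the barrier somewhat. O2 should attack C8 first, it argued, since incipient cationic character would sit best next to the methyl group; this reasoning is mistaken, as attack at C8 puts that character on C10, next to the bromine. The forecaster expected C8-O2 to form ahead of C10-O2. The forecaster expected an early transition state, since the step should be strongly exothermic. The proton transfer and the peroxide cleavage should accompany the oxygen transfer in one continuous motion, so the forecaster concluded that the path would run in one stage.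

Unless something else is named, barriers are counted from the complex of the two partners and given in electronic energy, in the gas phase, at B3LYP-D3(BJ)/def2-SVP. By bond order is meant the Wiberg bond order in the IAO basis.

The atoms to watch are O2, C8, C10 and H2. In the calculation, 24% into the stretch of the path in which the bonds change, the electronic energy at B3LYP-D3(BJ)/def2-SVP in the gas phase stands at 16.8 kcal/mol above the complex of the two partners; C8-O2 is 2.07 Å long (bond order 0.22), C10-O2 is 2.33 Å long (0.16), H2-O6 is 1.67 Å long (0.13), O2-H2 is 1.00 Å long (0.73), O2-O5 is 1.72 Å long (0.66).

Where on this stretch does the transition state lie? The transition state is reached at 36% of the stretch of the path in which the bonds change. The blind forecast that the transition state would be early holds: the several forming and breaking bonds have made 28% of their change in bond order at the transition state, on average: by that measure (under 40% early, over 60% late) it is early; where it lies on the way, in per cent of the stretch, is another measure.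

How high is this barrier? The climb comes out as a barrier of 28.7 kcal/mol above the complex of the two partners, in electronic energy at ωB97M-V/def2-TZVP//B3LYP-D3(BJ)/def2-SVP in the gas phase. Beside it stands a barrier of 18.5 kcal/mol above the complex of the two partners, in electronic energy at B3LYP-D3(BJ)/def2-SVP in the gas phase. The blind forecast of 16.0 kcal/mol for the barrier in electronic energy above the complex of the two partners at B3LYP-D3(BJ)/def2-SVP in the gas phase turned out 2.5 kcal/mol too low.

Do the bonds change together or one after the other? The blind forecast that the path would run in one stage holds: along the path the bonds change in one stage. For the pair C8-O2 and C10-O2, the forecast that C8-O2 would change before C10-O2 along the path holds: along the path C8-O2 changes before C10-O2. In numbers, C8-O2 is half changed at 42% of the stretch of the path in which the bonds change, and C10-O2 is half changed at 66% of that stretch. For the bond O2-O5, O2-O5 is half changed at 37% of that stretch, and along the path C10-O2 lags behind O2-O5. Attention then goes to H2: along the path H2-O6 and O2-H2 change together.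

Back to O2 and its neighbours C8, C10, H2 and O5. In the calculation, 98% into the stretch of the path in which the bonds change, the electronic energy at B3LYP-D3(BJ)/def2-SVP in the gas phase stands at 28.2 kcal/mol below the complex of the two partners; C8-O2 is 1.43 Å long (bond order 0.92), C10-O2 is 1.70 Å long (0.81), H2-O6 is 1.00 Å long (0.70), O2-H2 is 1.60 Å long (0.16), O2-O5 is 2.34 Å long (0.02).

From the point at 98% of that stretch the energy has 28.5 kcal/mol yet to fall to the minimum at the product end of the path. The step has a reaction energy that comes to -56.7 kcal/mol between the minima at the two ends of the path, in electronic energy at B3LYP-D3(BJ)/def2-SVP in the gas phase.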